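`N/[N:1]=[C:7](\O)[O:9][CH:4]=O`

Two bonds carry the step as drawn: C4-N1 forms and C4-O9 breaks. In the reactant `N/[N:1]=[C:7](\O)[O:9][CH:4]=O` the formyl carbon C4 is attached to O9, and O9 in turn is attached to C7, the carbon that is double-bonded to N1 and also bears a hydroxyl group. N1 carries the amino nitrogen as its other neighbour. In the product `N[N:1]([CH:4]=O)[C:7](O)=[O:9]` the formyl group stands on N1. Within the same step, C7-N1 drops to a single bond and C7-O9 rises to a double bond, so the carbon that began as part of an imine-type unit ends as the carbonyl carbon of a carboxyl group on nitrogen. The formyl group thus passes from one end of the three-atom chain N1, C7, O9 to the other, and at the saddle point the reacting atoms N1, C7, O9 and C4 form a ring of four atoms.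

The structures say which bonds change; they give no energy. How high is the barrier for such a shift, and how does the product stand in energy against the reactant? A further question belongs to any quoted barrier: how much does the number move when these same stationary points are evaluated at another level? On conventions, the level is B3LYP-D3(BJ)/def2-SVP in the gas phase and the energies are given in electronic energy, unless something else is named; a barrier is counted from the minimum at the reactant end of the path.

At the level of the geometries, the calculation gives a barrier in electronic energy above the minimum at the reactant end of the path at B3LYP-D3(BJ)/def2-SVP in the gas phase that comes to 23.0 kcal/mol. For the two ends of the path it gives a reaction energy of -22.7 kcal/mol in electronic energy between the minima at the two ends of the path at B3LYP-D3(BJ)/def2-SVP in the gas phase.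

The nearest variant omits the dispersion correction, and the calculation then gives a barrier in electronic energy above the minimum at the reactant end of the path at B3LYP/def2-SVP//B3LYP-D3(BJ)/def2-SVP in the gas phase that comes to 23.2 kcal/mol. As for the correction itself, at B3LYP-D3(BJ)/def2-SVP, in electronic energy, the D3(BJ) dispersion term moves the barrier, counted from the minimum at the reactant end of the path, by 0.2 kcal/mol, which counts as about the same. The reaction energy in this variant appears as a reaction energy of -21.8 kcal/mol in electronic energy between the minima at the two ends of the path at B3LYP/def2-SVP//B3LYP-D3(BJ)/def2-SVP in the gas phase.

Two single-point levels with the triple-zeta basis set remain. The one taken up next yields a barrier in electronic energy above the minimum at the reactant end of the path at M06-2X/def2-TZVP//B3LYP-D3(BJ)/def2-SVP in the gas phase that comes to 26.0 kcal/mol. In the comparison, set against B3LYP-D3(BJ)/def2-SVP, M06-2X/def2-TZVP//B3LYP-D3(BJ)/def2-SVP raises the barrier, counted from the minimum at the reactant end of the path, by 3.0 kcal/mol, both in electronic energy in the gas phase. Alongside this the calculation gives a reaction energy of -19.0 kcal/mol in electronic energy between the minima at the two ends of the path at M06-2X/def2-TZVP//B3LYP-D3(BJ)/def2-SVP in the gas phase.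

The remaining level yields a barrier in electronic energy above the minimum at the reactant end of the path at ωB97M-V/def2-TZVP//B3LYP-D3(BJ)/def2-SVP in the gas phase that comes to 23.6 kcal/mol, and for the two minima a reaction energy of -20.3 kcal/mol in electronic energy between the minima at the two ends of the path at ωB97M-V/def2-TZVP//B3LYP-D3(BJ)/def2-SVP in the gas phase. For this one saddle point, set against B3LYP-D3(BJ)/def2-SVP, ωB97M-V/def2-TZVP//B3LYP-D3(BJ)/def2-SVP moves the barrier, counted from the minimum at the reactant end of the path, by 0.6 kcal/mol, which counts as about the same, both in electronic energy in the gas phase.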